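`CCC[C:7]([CH:1]=[CH2:2])=[N+:6]=[N-:4]`

Three groups sit on C7 in the reaction `CCC[C:7]([CH:1]=[CH2:2])=[N+:6]=[N-:4]>>CCC[C:7]1=[CH:1][CH2:2][N:4]=[N:6]1`: a propyl chain, a vinyl group with C1 bonded to C7 and C2 as its methylene end, and the diazo unit, with N6 bonded to C7 and N4 at the terminus. As drawn, from left to right, this step is a 1,5-electrocyclisation of a vinyldiazo compound to a 3H-pyrazole. N6 bears a positive and N4 a negative formal charge in the reactant, and the product carries no formal charge. The new bond is C2-N4, between the methylene end and the terminal nitrogen. It closes a five-membered ring of C7, C1, C2, N4 and N6. C1-C7 rises to a double bond, and C2-C1 and C7-N6 drop to single bonds. In the product, C2 is a saturated ring carbon with two hydrogens, and C7 is an alkene carbon bearing the propyl chain. A barrier is counted from the reactant at its lowest located minimum; one level serves throughout, B3LYP-D3(BJ)/def2-SVP, and the energies are electronic; a solvent model enters by single points alone, on the geometries optimised in the gas phase. This step's barrier is 24.7 kcal/mol in a conductor-like polarizable continuum model of acetonitrile and 24.0 kcal/mol in the SMD (solvation model based on density) continuum model of acetonitrile; that makes a shift of -0.7 kcal/mol. In the class as counted, 97 steps, the barrier shifts by a median of -0.6 kcal/mol, in eight of ten steps by -0.7 kcal/mol to -0.3 kcal/mol; this step is one of the counted; it lies at the lower edge of that span. Where a further step of this class comes in, the estimate of the barrier in the SMD model of acetonitrile is the value in the conductor-like model of acetonitrile less 0.6 kcal/mol; the margin on that is 0.3 kcal/mol (so far does the span reach from its median); the margin speaks of the shift alone and leaves open whether either model is right. Worked through for this step, 24.7 kcal/mol less 0.6 kcal/mol equals 24.1 kcal/mol; the calculation in the SMD model of acetonitrile gives 24.0 kcal/mol, a distance of 0.1 kcal/mol, inside the margin; had nothing been taken off, 0.7 kcal/mol would lie between the two.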